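Given `CC[B:1](CC)[C@@H:8]1[CH:5]=[CH:3][CH:6]=[C:9]1C(F)F`, which ring carbon does the boron land on next?

Start with what you can read off the drawing. You have a ring of five carbons with two double bonds. B1 carries two ethyl groups and is bonded to C8, the one ring carbon outside both double bonds. C8 has two ring neighbours, C5 and C9. C5 bears a hydrogen, and C9 bears the difluoromethyl group. Those two neighbours are your fork.

Take the shift onto the substituted carbon: `CC[B:1](CC)[C@@H:8]1[CH:5]=[CH:3][CH:6]=[C:9]1C(F)F>>CC[B:1](CC)[C:9]1(C(F)F)[CH:8]=[CH:5][CH:3]=[CH:6]1`. B1-C9 forms and B1-C8 breaks. C9 then holds both the boron and the difluoromethyl group. What happens to the double bonds? C8-C5 rises to a double bond, and C6-C3 does too, while C9-C6 and C3-C5 each drop to a single bond.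

Now take the shift away from the group: `CC[B:1](CC)[C@H:8]1[CH:5]=[CH:3][CH:6]=[C:9]1C(F)F>>CC[B:1](CC)[C@@H:5]1[CH:8]=[C:9](C(F)F)[CH:6]=[CH:3]1`. The reactant is drawn here as the mirror image of the one above, but either enantiomer can take either path. This time B1-C5 forms, and B1-C8 breaks again. The difluoromethyl group stays on C9, and C5 takes up the boron. C8-C9 rises to a double bond, C3-C6 rises to a double bond, and C5-C3 and C6-C9 each drop to a single bond.

Compare the two ends for yourself. In `CC[B:1](CC)[C:9]1(C(F)F)[CH:8]=[CH:5][CH:3]=[CH:6]1` the carbon bearing boron holds the difluoromethyl group, and in `CC[B:1](CC)[C@H:5]1[CH:3]=[CH:6][C:9](C(F)F)=[CH:8]1` it holds a hydrogen. Both paths break B1-C8, and they part over the carbon that receives B1.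

That leaves you with some open questions. How far apart are the boron and its two carbons at each transition state? How high is each barrier? And what can you say about the two saddle points side by side?

One convention comes in here: bond orders are Wiberg bond orders in the IAO basis and charges are IAO charges, at B3LYP-D3(BJ)/def2-SVP.

Where is the boron on its way to C9? The optimised structure has B1-C9 at 1.81 Å and B1-C8 at 1.78 Å at the transition state of the shift onto the substituted carbon path. And on its way to C5? There, B1-C5 at the transition state of the shift away from the group path, 1.81 Å, and B1-C8, 1.80 Å, are about the same.

Now to the barriers. Unless the sentence names something else, read every energy as electronic energy at ωB97M-V/def2-TZVP on geometries from B3LYP-D3(BJ)/def2-SVP in the gas phase and every barrier as measured from the reactant at its lowest located minimum. Each path has its barrier, and the barrier in electronic energy above the reactant at its lowest located minimum at ωB97M-V/def2-TZVP//B3LYP-D3(BJ)/def2-SVP in the gas phase on the shift away from the group path, 6.1 kcal/mol, and that on the shift onto the substituted carbon path, 6.9 kcal/mol, are about the same.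

How large is the gap? The barrier in electronic energy above the reactant at its lowest located minimum at ωB97M-V/def2-TZVP//B3LYP-D3(BJ)/def2-SVP in the gas phase of the shift onto the substituted carbon path and that of the shift away from the group path lie 0.8 kcal/mol apart, which counts as about the same. Can you name a winner from this? The shift away from the group path and the shift onto the substituted carbon path lie too close to name a winner.

What about the two products? The reaction energy in electronic energy between the reactant and the product, each at its lowest located minimum at ωB97M-V/def2-TZVP//B3LYP-D3(BJ)/def2-SVP in the gas phase on the shift onto the substituted carbon path, 2.8 kcal/mol, is higher than that on the shift away from the group path, 1.6 kcal/mol.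

Back to the saddle points, one question at a time. Where does each stand between its reactant and its product? The transition state is central in both paths. What do the two have in common at the atoms they share? The two paths are about the same in the B1-C8 distance, the charge on B1 and the charge on C8, all at the transition state.

Then look at the carbon that receives the boron on each path. The calculation has C9 with a charge of -0.09 e at the transition state of the shift onto the substituted carbon path, and beside it C5 with a charge of -0.18 e at the transition state of the shift away from the group path.

One last question: what do the two barriers come to with the method that gave the geometries? The barrier in electronic energy above the reactant at its lowest located minimum at B3LYP-D3(BJ)/def2-SVP in the gas phase on the shift away from the group path, 7.6 kcal/mol, is lower than that on the shift onto the substituted carbon path, 9.0 kcal/mol.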